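Which bonds have to be made and broken, label by label, in `C=[C:2]1[N:4]2[C:8](=O)OC[CH:9]12>>C=[C:2]=[N:4][CH:9]1CO[C:8]1=O`? Sorted by what happens to the bonds, this step stands with steps that start from one molecule, from two public data sets, recomputed alike, in which likewise a carbon-carbon bond forms, a carbon-carbon bond breaks, a carbon-nitrogen bond breaks and a carbon-nitrogen single bond becomes a double bond. Of a structure only the changing bonds, and which of them have an atom in common, decide on membership; 10 non-hydrogen atoms is the largest member's size. Take the labels in turn: C9-C8 forms, C9-C2 breaks, N4-C8 breaks, and N4-C2 rises to a double bond. What is the reactant? You are looking at a methyleneaziridine fused to a cyclic carbamate. The three-membered ring holds C2, N4 and C9; the five-membered ring holds N4, C8, the ring oxygen, a ring methylene carbon and C9; the two rings share N4 and C9. What sits at each reacting atom? C2 carries an exocyclic double bond to a terminal methylene group. N4 is a nitrogen with three bonds to ring atoms and no hydrogen. C8 is the carbonyl carbon of the carbamate. C9 carries one hydrogen and the ring methylene carbon. And the product? You now have a four-membered lactone, its ring made up of C9, C8, the ring oxygen and the methylene carbon, and C9 bears the nitrogen N4 as a substituent. C2 now has double bonds on both sides, to N4 and to the terminal methylene group: a ketenimine. At the saddle point the reacting atoms form a ring of four atoms. Geometries from B3LYP-D3(BJ)/def2-SVP; on them electronic energies in the gas phase, barriers from the minimum at the reactant end of the path. At B3LYP/def2-SVP this step's barrier is 75.4 kcal/mol, at B3LYP-D3(BJ)/def2-SVP 75.5 kcal/mol: a move by +0.1 kcal/mol. For that change the class's median is -0.6 kcal/mol over 162 steps computed alike; eight of ten lie between -1.7 kcal/mol and +0.2 kcal/mol; this step lies inside that span. The class's median move, -0.6 kcal/mol, is smaller than the allowance, so it is the allowance that counts; what carries over to a next step computed alike is the barrier at B3LYP/def2-SVP plus the class's median, with an allowance of 1.1 kcal/mol, as an estimate of the barrier at B3LYP-D3(BJ)/def2-SVP: it held in eight of ten or more of these steps. If nothing is added, this step's barrier at B3LYP/def2-SVP is 0.1 kcal/mol off the one at B3LYP-D3(BJ)/def2-SVP; adding the median gives 74.8 kcal/mol and leaves 0.7 kcal/mol: within the allowance; for this one step adding the median widens the miss. This step belongs to the 162 steps counted.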